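The azide `C=C[N:1]=[N+:7]=[N-:9]` carries a vinyl group on N1, its substituted end, while the terminal nitrogen N9 bears no substituent. In the alkene `C/[CH:5]=[CH:6]/[N+](=O)[O-]`, each carbon of the double bond carries one group: C5 bears a methyl group and C6 a nitro group. The reaction as drawn, `C=C[N:1]=[N+:7]=[N-:9].C/[CH:5]=[CH:6]/[N+](=O)[O-]>>C=C[N:1]1[N:7]=[N:9][C@H:5](C)[C@H:6]1[N+](=O)[O-]`, brings N1, N7, N9, C5 and C6 into a ring of five atoms, and the vinyl group stays on N1. The two ends of the azide can meet the two carbons in two ways, and two bonds form on each path. On the nitro-bearing carbon at substituted nitrogen path, N1-C6 and N9-C5 form, giving `C=C[N:1]1[N:7]=[N:9][C@H:5](C)[C@H:6]1[N+](=O)[O-]`, with the nitro group on the ring carbon next to the vinyl-bearing nitrogen. On the nitro-bearing carbon at terminal nitrogen path, N1-C5 and N9-C6 form, giving `C=C[N:1]1[N:7]=[N:9][C@H:6]([N+](=O)[O-])[C@H:5]1C`, with the nitro group on the ring carbon next to N9 and the methyl group on the ring carbon next to N1. On both paths C5-C6 and N1-N7 drop to single bonds.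

From the structures the forecaster reasoned that the azide would be the nucleophilic partner and the nitro-bearing alkene the electrophilic one. The forecaster expected that the filled orbital of the azide would be polarized toward N1. The forecaster expected that the empty orbital of the alkene would be concentrated on C5, the carbon beta to the nitro group. Matching the largest coefficients should pair N1 with C5 and N9 with C6. The opposite pairing would be electronically mismatched, in the forecaster's view. The forecaster argued that a nitro group approaching N1 would run into the vinyl group. The forecaster judged that both effects would reinforce each other. The forecaster expected that the nitro-bearing carbon at terminal nitrogen path would have the lower barrier, and it expected a clear gap between the two barriers.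

What follows is electronic energy at ωB97M-V/def2-TZVP on geometries from B3LYP-D3(BJ)/def2-SVP in the gas phase, with each barrier counted from the separated molecules, wherever nothing else is named. The direction comes to this: the blind forecast that the nitro-bearing carbon at terminal nitrogen path would have the lower barrier holds: the barrier in electronic energy above the separated molecules at ωB97M-V/def2-TZVP//B3LYP-D3(BJ)/def2-SVP in the gas phase on the nitro-bearing carbon at terminal nitrogen path, 18.0 kcal/mol, is lower than that on the nitro-bearing carbon at substituted nitrogen path, 19.8 kcal/mol. The blind forecast of 2.5 kcal/mol for the gap by which the nitro-bearing carbon at terminal nitrogen path would lie below the other, both barriers taken in electronic energy above the separated molecules at ωB97M-V/def2-TZVP//B3LYP-D3(BJ)/def2-SVP in the gas phase, came out 0.7 kcal/mol too large, which counts as a hit.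

What do the two saddle points look like? The bond orders are of Wiberg's kind, in the IAO basis, at B3LYP-D3(BJ)/def2-SVP. On the nitro-bearing carbon at substituted nitrogen path, the reacting atoms form a ring of five atoms at the transition state. The saddle point there has 2.13 Å for N1-C6 and 2.03 Å for N9-C5 at the transition state of the nitro-bearing carbon at substituted nitrogen path. Its rival has 2.06 Å for N1-C5 and 2.21 Å for N9-C6 at the transition state of the nitro-bearing carbon at terminal nitrogen path. The transition state is early in both paths, and the two paths are about the same in the mean share of their change in bond order that the two forming bonds have made and the synchronicity, all at the transition state.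

Set side by side, the barrier in electronic energy above the separated molecules at ωB97M-V/def2-TZVP//B3LYP-D3(BJ)/def2-SVP in the gas phase of the nitro-bearing carbon at terminal nitrogen path lies 1.8 kcal/mol below that of the nitro-bearing carbon at substituted nitrogen path, and the nitro-bearing carbon at terminal nitrogen path is favoured over the nitro-bearing carbon at substituted nitrogen path, of the paths computed. For the two product rings, the reaction energy in electronic energy between the separate, relaxed molecules of the two sides at ωB97M-V/def2-TZVP//B3LYP-D3(BJ)/def2-SVP in the gas phase on the nitro-bearing carbon at substituted nitrogen path, -33.0 kcal/mol, is lower than that on the nitro-bearing carbon at terminal nitrogen path, -29.7 kcal/mol. A second pair of barriers completes the comparison: the barrier in electronic energy above the separated molecules at B3LYP-D3(BJ)/def2-SVP in the gas phase on the nitro-bearing carbon at terminal nitrogen path, 12.5 kcal/mol, is lower than that on the nitro-bearing carbon at substituted nitrogen path, 13.7 kcal/mol.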